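Let us start with the bonds. In `C[N:4]([N:5](C)C)[NH:7][CH2:8][C:3](=O)O` one new bond has to form, N5-C3, and two bonds have to break, C8-C3 and N4-N5. Look at what that means for the atoms. N5 carries two methyl groups and is bonded to N4. C3 is the carbon of the acid group and is bonded to the methylene carbon C8. Between N4 and C8 stands N7, which bears a hydrogen. So the dimethylamino nitrogen leaves N4 and takes up the acid carbon, and the acid carbon leaves C8.

What comes out? Two molecules: `C[N:5](C)[C:3](=O)O`, which holds the new bond, and `C/[N:4]=[NH+:7]/[CH2-:8]`, a chain of C8, N7 and N4 drawn with a negative formal charge on C8 and a positive one on N7. In that drawing N4-N7 rises to a double bond.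

Which atoms take part at the saddle point? Count them: N5, C3, C8, N7, N4. At the transition state the reacting atoms form a ring of five atoms.

Now you need an energy, and an energy always belongs to some level. Here is the convention: what follows is electronic energy at B3LYP-D3(BJ)/def2-SVP in the gas phase wherever nothing else is named, with each barrier counted from the minimum at the reactant end of the path. The saddle point and the minima on both sides of it were optimised there, and every other level is a single point on those structures.

How high is the barrier, and how does the number depend on the level you quote? For this step, keeping the structures of the saddle point and of the minima on both sides as B3LYP-D3(BJ)/def2-SVP gave them, the barrier in electronic energy above the minimum at the reactant end of the path in the gas phase is 39.2 kcal/mol at B3LYP-D3(BJ)/def2-SVP, 40.0 kcal/mol at B3LYP/def2-SVP and 43.1 kcal/mol at ωB97M-V/def2-TZVP.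

Take the closest relative of the geometry's own level, the one that differs from it by the dispersion term alone: at B3LYP-D3(BJ)/def2-SVP, in electronic energy, the D3(BJ) dispersion term moves the barrier, counted from the minimum at the reactant end of the path, by 0.9 kcal/mol, which counts as about the same.

Then comes the remaining level. For this saddle point, set against B3LYP-D3(BJ)/def2-SVP, ωB97M-V/def2-TZVP//B3LYP-D3(BJ)/def2-SVP raises the barrier, counted from the minimum at the reactant end of the path, by 3.9 kcal/mol, both in electronic energy in the gas phase.

And what of the two ends of the path? At the geometry's own level you find a 0.4 kcal/mol reaction energy in electronic energy between the minima at the two ends of the path at B3LYP-D3(BJ)/def2-SVP in the gas phase. The second level yields a -1.5 kcal/mol reaction energy in electronic energy between the minima at the two ends of the path at B3LYP/def2-SVP//B3LYP-D3(BJ)/def2-SVP in the gas phase. The third level returns a 6.3 kcal/mol reaction energy in electronic energy between the minima at the two ends of the path at ωB97M-V/def2-TZVP//B3LYP-D3(BJ)/def2-SVP in the gas phase.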